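`Fc1cc(F)cc([C:5]2=[CH:3][CH:1]=[CH:7][C@@H:9]2[SiH3:2])c1`

A silyl group sits on C9 and a difluorophenyl group sits on C5, and these two carbons are neighbours in a five-membered ring. We write the step on the board: `Fc1cc(F)cc([C:5]2=[CH:3][CH:1]=[CH:7][C@@H:9]2[SiH3:2])c1>>Fc1cc(F)cc([C:5]2=[CH:9][C@@H:7]([SiH3:2])[CH:1]=[CH:3]2)c1`. In the left-hand structure C9 is the one saturated ring carbon, with C5 on one side and C7 on the other. Reading across, we see that Si2-C7 forms and Si2-C9 breaks. C9-C5 rises to a double bond and C1-C3 rises to a double bond; C7-C1 drops to a single bond and C3-C5 drops to a single bond.

The step drawn here, read from left to right, is a [1,5]-sigmatropic shift of a silyl group around a cyclopentadiene ring.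

How high a climb do we face, judging from the structures alone? The forecaster reasoned that the long and weak bond from silicon to carbon should make silicon a good migrating group. The forecaster pictured the saddle point as a silyl cation bridging an anionic ring. The forecaster expected the difluorophenyl group to take up some of that negative charge and to bring the barrier down a little.

For the end of the step, a place at the end of the diene should suit the aryl group slightly better than the internal place it would reach in the product. The forecaster thought that the silyl group beside the aryl ring would cost the reactant some energy. Moving the silyl group away should repay that cost. The forecaster concluded that these effects should almost cancel and leave the product marginally above the reactant.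

Before we write any energy on the board, we fix the convention: energies are given in electronic energy at ωB97M-V/def2-TZVP//B3LYP-D3(BJ)/def2-SVP in the gas phase, unless something else is named, and a barrier is counted from the reactant at its lowest located minimum. The calculation gives a barrier of 12.4 kcal/mol in electronic energy above the reactant at its lowest located minimum at ωB97M-V/def2-TZVP//B3LYP-D3(BJ)/def2-SVP in the gas phase. The blind forecast of 14.0 kcal/mol for the barrier in electronic energy above the reactant at its lowest located minimum at ωB97M-V/def2-TZVP//B3LYP-D3(BJ)/def2-SVP in the gas phase came out 1.6 kcal/mol too high, which counts as a hit.

Now we walk through the kinds of energy for this one saddle point. With zero-point energy we reach a barrier of 12.0 kcal/mol in electronic energy with zero-point energy above the reactant at its lowest located minimum at ωB97M-V/def2-TZVP//B3LYP-D3(BJ)/def2-SVP in the gas phase. The enthalpy of activation is the enthalpy of the saddle point minus that of the reactant, which brings in the vibrational, rotational and translational terms along with the zero-point term. Here we write a barrier of 11.6 kcal/mol in enthalpy above the reactant at its lowest located minimum at ωB97M-V/def2-TZVP//B3LYP-D3(BJ)/def2-SVP in the gas phase. Free energy comes next, with a barrier of 12.5 kcal/mol in free energy (harmonic, 1 atm) above the reactant at its lowest located minimum at ωB97M-V/def2-TZVP//B3LYP-D3(BJ)/def2-SVP in the gas phase. Going from electronic energy to free energy (harmonic, 1 atm) at B3LYP-D3(BJ)/def2-SVP in the gas phase moves the barrier, counted from the reactant at its lowest located minimum, by 0.1 kcal/mol, which counts as about the same. Another treatment of the low modes gives a barrier of 12.5 kcal/mol in free energy (low modes after Grimme, 1 atm) above the reactant at its lowest located minimum at ωB97M-V/def2-TZVP//B3LYP-D3(BJ)/def2-SVP in the gas phase. A change of standard state then leaves us with a barrier of 12.5 kcal/mol in free energy (low modes after Grimme, 1 M) above the reactant at its lowest located minimum at ωB97M-V/def2-TZVP//B3LYP-D3(BJ)/def2-SVP in the gas phase.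

Where does the step lead? We first note a reaction energy in electronic energy between the minima at the two ends of the path at B3LYP-D3(BJ)/def2-SVP in the gas phase that comes to 1.8 kcal/mol. We then write a reaction energy in electronic energy between the minima at the two ends of the path at ωB97M-V/def2-TZVP//B3LYP-D3(BJ)/def2-SVP in the gas phase that comes to 0.7 kcal/mol. We finish with a reaction energy in electronic energy between the separate, relaxed molecules of the two sides at ωB97M-V/def2-TZVP//B3LYP-D3(BJ)/def2-SVP in the gas phase that comes to 0.7 kcal/mol. The blind forecast of 0.5 kcal/mol for the reaction energy in electronic energy between the separate, relaxed molecules of the two sides at ωB97M-V/def2-TZVP//B3LYP-D3(BJ)/def2-SVP in the gas phase came out 0.2 kcal/mol too low, which counts as a hit.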